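Nothing is taken on trust here; each claim waits for its number. Start at the reactant end of the path, where every bond still stands as drawn. The reactant is `N[C:5](=O)[CH:7](O)[C-:3]=[NH2+:2]`. C7 carries a hydrogen and a hydroxyl group, and it is bonded to two carbon neighbours. One is C5, the carbon of the primary amide group. The other is C3, which is drawn with a negative formal charge and a double bond to N2, the nitrogen drawn with the positive formal charge and two hydrogens.

The product is `N[C:5](=O)/[C:3]([NH2:2])=[CH:7]\O`. Reading one structure against the other tells which bonds must change. The amide carbon is now attached to C3, so C5-C3 forms. C7 has given up the amide group, so C5-C7 breaks. C3-N2 drops to a single bond, and N2 is drawn as a plain amino group. C3-C7 rises to a double bond. Both formal charges are gone from the drawing. The amide group thus moves from one carbon to its neighbour, and the three atoms C5, C7 and C3 make up the ring of the transition state.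

What has to be known? How high is the climb? Where along the path does the transition state lie? Does the migration pass through a resting point, or does it go through at once? How far apart do the atoms stand at chosen points on the way?

Two conventions must be fixed, or the numbers mean nothing. On the bonds, by bond order is meant the Wiberg bond order in the IAO basis. On the energies, what follows is electronic energy at B3LYP-D3(BJ)/def2-SVP in the gas phase wherever nothing else is named, with each barrier counted from the minimum at the reactant end of the path.

On the number of stages the calculation is plain: the path runs in one stage.

Now look at the migrating carbon on the way up, and ask what separates it from each of its two partners. The calculation finds that at 24% of the stretch of the path in which the bonds change the electronic energy at B3LYP-D3(BJ)/def2-SVP in the gas phase is 18.8 kcal/mol above the minimum at the reactant end of the path, with C5-C3 at 2.08 Å (bond order 0.20), C5-C7 at 1.79 Å (0.63).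

Next, the top. What does the climb cost? The calculation gives a barrier of 22.7 kcal/mol in electronic energy above the minimum at the reactant end of the path at B3LYP-D3(BJ)/def2-SVP in the gas phase. A sceptic asks for a second opinion on the same geometry, and that calculation gives a barrier of 25.5 kcal/mol in electronic energy above the minimum at the reactant end of the path at ωB97M-V/def2-TZVP//B3LYP-D3(BJ)/def2-SVP in the gas phase.

Where is this top? According to the calculation, the transition state comes at 38% of the stretch of the path in which the bonds change. As for its character, judged by how far the bond changes have come, the transition state is central.

How far have the two bonds to C5 come along the way? For the bond to C7 the calculation finds that C5-C7 is half changed at 37% of the stretch of the path in which the bonds change. For the bond to C3 it finds that C5-C3 is half changed at 48% of that stretch.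

What remains is the product end. Look once again at C5 and its two partners, and at the energy beside them. The calculation finds that at 98% of the stretch of the path in which the bonds change the electronic energy at B3LYP-D3(BJ)/def2-SVP in the gas phase is -24.8 kcal/mol above the minimum at the reactant end of the path, with C5-C3 at 1.53 Å (bond order 0.97), C5-C7 at 2.27 Å (0.05).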